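`O=c1o[c:3](C(F)(F)F)[cH:9][cH:8][cH:6]1.FC(F)(F)[C:1]#[CH:5]`

The bonds that have to be made are C6-C1 and C3-C5, and the reaction that calls for them runs `O=c1o[c:3](C(F)(F)F)[cH:9][cH:8][cH:6]1.FC(F)(F)[C:1]#[CH:5]>>O=C1O[C@:3]2(C(F)(F)F)[CH:9]=[CH:8][C@H:6]1[C:1](C(F)(F)F)=[CH:5]2`. As drawn, from left to right, this step is a Diels-Alder reaction of a 2-pyrone with an alkyne.

The pyrone `O=c1[cH:6][cH:8][cH:9][c:3](C(F)(F)F)o1` is a six-membered ring of five carbons and one oxygen, with a carbonyl group on one of the carbons. The alkyne `C#CC(F)(F)F` holds one triple bond, with a hydrogen at one end and a trifluoromethyl group at the other. Reading round the ring from the ring oxygen, C3 comes next, then C9, C8 and C6, and C6 is bonded to the carbonyl carbon, which closes the ring back to the oxygen.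

C3 carries a trifluoromethyl group and is bonded to the ring oxygen. C6 carries a hydrogen and stands next to the carbonyl carbon. C9 and C8 each carry a hydrogen. On the alkyne, C1 carries the trifluoromethyl group and C5 the hydrogen. C6-C1 joins the ring carbon beside the carbonyl group to the alkyne carbon with the trifluoromethyl group. C3-C5 joins the ring carbon with its own trifluoromethyl group to the alkyne carbon with the hydrogen. Each new bond thus has a trifluoromethyl group on one of its two atoms.

No bond breaks in this step. The remaining changes are changes of bond order. Written with localised bonds, the pyrone has double bonds at C9-C3 and C6-C8 and a single bond at C8-C9. C8-C9 rises to a double bond. C6-C8 drops to a single bond, and C9-C3 drops to a single bond. C1-C5, a triple bond in the alkyne, is a double bond in the product.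

The product `O=C1O[C@:3]2(C(F)(F)F)[CH:9]=[CH:8][C@H:6]1[C:1](C(F)(F)F)=[CH:5]2` is bicyclic. C3 and C6 are its bridgeheads, and three bridges of two atoms each link them: the ring oxygen with the carbonyl carbon, C9 with C8, and C5 with C1.

Counted from the complex of the two partners, the energies are electronic, at B3LYP-D3(BJ)/def2-SVP in the gas phase; how far a bond has come is measured by the share made of its change in Wiberg bond order from end to end of the path. 22.5 kcal/mol is the barrier, -37.8 kcal/mol the reaction energy. The saddle point has C6-C1 at 2.27 Å (bond order 0.30) and C3-C5 at 2.24 Å (bond order 0.31). On the mean the two forming bonds have come 31% of their way at the saddle point; the 157 steps of its class computed alike show a median of 33%, eight of ten between 31% and 35%: this step lies at the lower edge of that span, within a point of its end. Of these steps the half with a reaction energy of -31.9 kcal/mol or under has its saddle points at a median of 32%, the other half at 34%: in this class the bonds have come less far at the saddle points of the more downhill steps; this step is of the more downhill half. Its class beside two others computed alike, in the order of their median reaction energies; each gives that median and the median of how far the bonds have come at the saddle points: 143 steps of the kind a reduction of a carbonyl group by a borane (hydride from boron to carbon): -41.0 kcal/mol, 31%; this step's own class, 157 steps: -31.9 kcal/mol, 33%; 73 steps of the kind a selenoxide syn elimination: -6.7 kcal/mol, 46%. Within 2 points of the median of this step's class: there lie eight of ten or more of its steps, and so much a next step of the class has to allow for; less far the more downhill that next step is.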